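We put the step on the board: `[Pd+:5]([c:4]1c(cc(-c2c3c(ncnc3N)n([C@H]3CCc4c3cccc4)n2)cc1O)F)(<-[OH:1][B-:6]([c:3]1sccc1)(O)O)<-[P:2](C)(C)C>>[Pd:5]([c:3]1sccc1)(<-[OH:1][B:6](O)O)(<-[P:2](C)(C)C)[c:4]1c(O)cc(cc1F)-c1c2c(n([C@H]3CCc4ccccc43)n1)ncnc2N`. The neural network potential OrbMol v2 yielded both geometries and energies. We begin at the far end of the drawing, with the indane, whose saturated ring carbon sits on a nitrogen of a pyrazole. That pyrazole is fused to a pyrimidine carrying an amino group, and one of its carbons holds a benzene ring. Across this ring from that junction, C4 is bonded to Pd5, with a fluorine on one flank and a hydroxyl on the other. From Pd5 the arrow takes us to O1, a hydroxyl oxygen on B6. Boron carries a pair of further hydroxyl groups and, through C3, a thiophene ring attached at the carbon beside sulfur. That thienyl ring is the group on the move. What happens here is the transmetalation of an aryl boronate to palladium. The phosphine is trimethylphosphine, bound through P2. The bond Pd5-C3 is completed, and C3-B6 is lost.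

The drawing leaves us some questions. Where does C3 stand before the transfer begins? C3 already touches Pd5 at the start, though the drawing shows no bond between the two. Pd5-C3 measures 2.14 Å at the top of the barrier, against 2.32 Å in the starting form and 2.04 Å in the final form. In the starting form the angle Pd5-C3-B6 is 86°, at the top of the barrier 78°. How far has boron let go at the top? C3-B6 runs from 1.66 Å in the starting form to 2.03 Å at the top of the barrier. In the starting form B6-O1 is 1.55 Å, at the top of the barrier 1.47 Å, in the final form 1.40 Å. Do the other atoms on the metal stay put? Pd5-C4 runs from 1.99 Å in the starting form to 1.99 Å at the top of the barrier and to 1.98 Å in the final form. Pd5-O1 runs from 2.12 Å in the starting form to 2.14 Å at the top of the barrier. The potential stands in for ωB97M-V in def2-TZVPD. How are the atoms around the metal arranged at the summit? At the top of the barrier the four atoms on Pd5 pair off, C3 across from P2 and O1 across from C4.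

Numbers mean gas-phase electronic energy, counted from the first minimum, unless noted. We climb over a 10.8 kcal/mol barrier in electronic energy. One starting conformer underlies the barrier. Beside it we write 10.0 kcal/mol as the free energy of activation at 298 K (low modes after Grimme). End minus start comes to -0.7 kcal/mol in electronic energy, and the two count as level. The free energy of the step at 298 K comes to -2.3 kcal/mol. This is a single step of the cycle, from a complex taken as formed.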